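`[CH2:8]=[N+:9]=[N-:1].COC(=O)CN1C(=O)[CH:6]=[CH:4]C1=O>>COC(=O)CN1C(=O)[C@@H:6]2[CH2:8][N:9]=[N:1][C@@H:4]2C1=O`

`[CH2:8]=[N+:9]=[N-:1].CC(C)N1C(=O)[CH:6]=[CH:4]C1=O>>CC(C)N1C(=O)[C@@H:6]2[CH2:8][N:9]=[N:1][C@@H:4]2C1=O`

The two reactions drawn here belong to one class: read from left to right, each is a 1,3-dipolar cycloaddition of a diazo compound to an alkene.

The single change between the two structures is the group on the imide nitrogen: a (methoxycarbonyl)methyl group in the (methoxycarbonyl)methyl member, an isopropyl group in the isopropyl member. In both reactions the diazo compound is diazomethane, a chain of C8, N9 and N1 with a formal positive charge on N9 and a formal negative charge on N1. C8 is the methylene end and N1 the terminal nitrogen. The alkene is a maleimide: a ring of five atoms made up of the imide nitrogen, two carbonyl carbons and the alkene carbons C6 and C4, each of which carries one hydrogen. Two bonds form in each reaction, C8-C6 and N1-C4. C8-N9 drops to a single bond, and C6-C4 drops to a single bond. No bond is drawn as breaking outright, and the product carries no formal charges. The changed group sits further off: it is bonded to the imide nitrogen, which changes none of its own bonds, and one carbonyl carbon stands between that nitrogen and each of C6 and C4. Each product is bicyclic: a ring of five atoms, C8, N9, N1, C4 and C6, with a double bond between N9 and N1, is fused to the imide ring along C6-C4.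

Gaps of 1.0 kcal/mol or less are left uncalled; every barrier below is an electronic energy in the gas phase; each structure is the one optimised at B3LYP-D3(BJ)/def2-SVP, whatever the level of its energy; for either member a barrier is the height above the separated molecules.

At M06-2X/def2-TZVP the barrier is 5.3 kcal/mol for the (methoxycarbonyl)methyl member and 9.1 kcal/mol for the isopropyl member: the two lie 3.8 kcal/mol apart, and the (methoxycarbonyl)methyl member has the lower barrier.

For the (methoxycarbonyl)methyl member the barrier at ωB97M-V/def2-TZVP is 4.5 kcal/mol, for the isopropyl member it is 8.1 kcal/mol; between the two lies a gap of 3.6 kcal/mol, the (methoxycarbonyl)methyl member being the lower.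

With the change of level the (methoxycarbonyl)methyl member's barrier moves by -0.8 kcal/mol and the isopropyl member's by -1.0 kcal/mol; with its sign, as the isopropyl member's barrier less the (methoxycarbonyl)methyl member's, the gap reads +3.8 kcal/mol and then +3.6 kcal/mol: a move of 0.2 kcal/mol.

With 131 pairs of 148 reactions of this class counted, the median size of a barrier's move is 1.2 kcal/mol, that of a gap's move 0.3 kcal/mol; 0.6 kcal/mol or less holds for eight of ten gaps; the order that is called at M06-2X/def2-TZVP, in 109 pairs, stands at ωB97M-V/def2-TZVP in 108, is turned round in none and is too close to call in 1; this pair is one of those counted.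

As for a further pair of this class, the gap at ωB97M-V/def2-TZVP is estimated as the gap at M06-2X/def2-TZVP, plus or minus 0.6 kcal/mol in eight cases of ten; a barrier by itself moves by 1.2 kcal/mol in the median, at least twice as far as a gap (0.3 kcal/mol); how true either level is lies outside these numbers.

The gap of this pair moves by 0.2 kcal/mol, which lies within the 0.6 kcal/mol of eight in ten; the pair's order holds: the (methoxycarbonyl)methyl member has the lower barrier at M06-2X/def2-TZVP and at ωB97M-V/def2-TZVP.

How often such an estimate holds was counted on some computed cases of the class; for further cases it may hold less often.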